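`COC(=O)[C:5]1=[CH:2]C[CH:8]=[CH:9]1.C[CH:4]=[O:6]`

Study note on one step. Groups first: an ester group sits on C5 of the five-membered ring, right next to C2, and a methyl group sits on C4 of the aldehyde, next to O6. Drawn out, the step is `COC(=O)[C:5]1=[CH:2]C[CH:8]=[CH:9]1.C[CH:4]=[O:6]>>COC(=O)[C:5]1=[CH:9][C@@H:8]2C[C@H:2]1[O:6][C@H:4]2C`. As drawn, from left to right, this step is a hetero-Diels-Alder reaction of a diene with a heterodienophile.

The molecule on the left is the methyl ester of a cyclopentadiene. Its ring has double bonds between C5 and C2 and between C8 and C9, and one methylene carbon links C2 to C8. C2 and C8, the two ends of the diene, each carry one hydrogen. Its partner is acetaldehyde, with a double bond between C4 and O6 and one hydrogen on C4. On the right stands a single bicyclic molecule. Two bonds are new: C8-C4 forms and C2-O6 forms. C4-O6, C5-C2 and C8-C9 each drop to a single bond, with no bond gone outright, and C9-C5 rises to a double bond. C2 and C8 are now bridgeheads joined by three bridges: the methylene carbon, the pair C5 and C9, and the pair O6 and C4. The ester group stands on the new double bond, and C2, C8 and C4 are drawn as stereocentres.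

By reaction energy is meant the difference between the separate, relaxed molecules of the two sides; the energies are electronic, in the gas phase; both levels are run on one set of geometries, from B3LYP-D3(BJ)/def2-SVP. At B3LYP/def2-SVP this step's reaction energy is -2.9 kcal/mol; at B3LYP-D3(BJ)/def2-SVP it is -9.1 kcal/mol, a shift of -6.2 kcal/mol. In this class, with 648 steps counted, the shift has its median at -6.7 kcal/mol; -8.3 kcal/mol to -5.1 kcal/mol holds eight of ten; this step, one of those counted, lies inside that span. As to a further step of the class, take 6.7 kcal/mol off the value at B3LYP/def2-SVP, and the result estimates that step's reaction energy at B3LYP-D3(BJ)/def2-SVP, allowing 1.6 kcal/mol (how far that span reaches from its median); it is the shift's spread that the margin measures: how near either level comes to the true value is another matter. Applied to this step, the rule turns -2.9 kcal/mol into -9.6 kcal/mol (less 6.7 kcal/mol), against -9.1 kcal/mol at B3LYP-D3(BJ)/def2-SVP, 0.5 kcal/mol away, inside the margin.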